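How high is the barrier for the endo addition of the diene `[CH2:4]=[CH:9][C:6](=[CH2:3])OC` to `O=C1C=CC(=O)[C:2](Br)=[CH:7]1`, and how does its value depend on the kind of energy and on the starting point of the count?

In the diene, C6 carries the methoxy group and is bonded to the methylene end C3 and to C9, which in turn is bonded to the methylene end C4. In the quinone, C2 carries the bromine and C7 carries a hydrogen, and each of these two carbons is bonded to a carbonyl carbon. C4-C7 and C3-C2 are the new bonds, and they close a six-membered ring. C9-C6 rises to a double bond, while C4-C9, C6-C3 and C7-C2 each drop to a single bond. The transition state is endo, with a ring of six reacting atoms.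

From the structures one would expect the methoxy group to push electron density toward C3. The forecaster reasoned that the quinone should be strongly electron-poor, with each alkene carbon beta to a carbonyl. It reasoned that the orbital gap between the partners would be small and that the barrier should lie below that of an unactivated cycloaddition. For the reaction energy, one would expect a strongly downhill step, with two pi bonds becoming two sigma bonds. The forecaster reasoned that the dienophile would lose the conjugation of its double bond with two carbonyls. It expected a price as well for the quaternary carbon that bears bromine next to a ketone. The retained enol ether conjugation should help somewhat.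

Energies are given in electronic energy at ωB97M-V/def2-TZVP//B3LYP-D3(BJ)/def2-SVP in the gas phase, unless something else is named, and a barrier is counted from the separated molecules. The calculation gives a 14.4 kcal/mol barrier in electronic energy above the separated molecules at ωB97M-V/def2-TZVP//B3LYP-D3(BJ)/def2-SVP in the gas phase. As to the barrier, the blind forecast of 13.0 kcal/mol for the barrier in electronic energy above the separated molecules at ωB97M-V/def2-TZVP//B3LYP-D3(BJ)/def2-SVP in the gas phase lies 1.4 kcal/mol under the calculated value and counts as a hit. For the whole step, the computed result is a reaction energy in electronic energy between the separate, relaxed molecules of the two sides at ωB97M-V/def2-TZVP//B3LYP-D3(BJ)/def2-SVP in the gas phase that comes to -47.0 kcal/mol. The blind forecast of -33.0 kcal/mol for the reaction energy in electronic energy between the separate, relaxed molecules of the two sides at ωB97M-V/def2-TZVP//B3LYP-D3(BJ)/def2-SVP in the gas phase lies 14.0 kcal/mol over the calculated value.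

The next question is what each further energy term does to the barrier. Zero-point energy is the vibrational energy that a molecule keeps even at its lowest level. Including it leads to a 15.9 kcal/mol barrier in electronic energy with zero-point energy above the separated molecules at ωB97M-V/def2-TZVP//B3LYP-D3(BJ)/def2-SVP in the gas phase. Enthalpy comes next, with a 15.2 kcal/mol barrier in enthalpy above the separated molecules at ωB97M-V/def2-TZVP//B3LYP-D3(BJ)/def2-SVP in the gas phase. The step to free energy brings a 30.0 kcal/mol barrier in free energy (harmonic, 1 atm) above the separated molecules at ωB97M-V/def2-TZVP//B3LYP-D3(BJ)/def2-SVP in the gas phase. Treating the low modes after Grimme gives a 30.5 kcal/mol barrier in free energy (low modes after Grimme, 1 atm) above the separated molecules at ωB97M-V/def2-TZVP//B3LYP-D3(BJ)/def2-SVP in the gas phase. A change of standard state brings a 28.1 kcal/mol barrier in free energy (harmonic, 1 M) above the separated molecules at ωB97M-V/def2-TZVP//B3LYP-D3(BJ)/def2-SVP in the gas phase. Its counterpart with the Grimme treatment is a 28.6 kcal/mol barrier in free energy (low modes after Grimme, 1 M) above the separated molecules at ωB97M-V/def2-TZVP//B3LYP-D3(BJ)/def2-SVP in the gas phase.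

The starting point of the count remains to be settled. Taking the complex of the two partners as the zero, the calculation finds a 20.4 kcal/mol barrier in electronic energy above the complex of the two partners at ωB97M-V/def2-TZVP//B3LYP-D3(BJ)/def2-SVP in the gas phase. From that same complex, the Grimme treatment gives a 22.9 kcal/mol barrier in free energy (low modes after Grimme, 1 atm) above the complex of the two partners at ωB97M-V/def2-TZVP//B3LYP-D3(BJ)/def2-SVP in the gas phase.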